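`C[C:8]#[N+:7][CH-:5][C:4](C1OCCO1)=[CH2:1]>>C[C:8]1=[N:7][CH:5]=[C:4](C2OCCO2)[CH2:1]1`

`C[C:8]#[N+:7][CH-:5][C:4](Oc1ccccc1)=[CH2:1]>>C[C:8]1=[N:7][CH:5]=[C:4](Oc2ccccc2)[CH2:1]1`

The two reactions shown share their class: either one, taken from left to right as drawn, is a 1,5-electrocyclisation of a C-vinyl nitrile ylide.

The 1,3-dioxolan-2-yl member and the phenoxy member differ in a single group, the one on C4. On the left-hand side of each reaction stands an open chain: C8 is triply bonded to N7, which bears a formal positive charge; N7 is bonded to C5, which bears a formal negative charge; C5 is bonded to C4; and C4 is doubly bonded to the terminal methylene carbon C1. The right-hand side of each reaction is an uncharged molecule with a five-membered ring. In both members C8-C1 forms as the one new bond, and it closes that ring. C8-N7 is a double bond on the right-hand side. C5-C4 rises to a double bond, and C4-C1 drops to a single bond. No atom pair bonded on the left-hand side is separated on the right-hand side. The changed group stands directly on C4, on both sides of each reaction: in the 1,3-dioxolan-2-yl member through the ring carbon that lies between the two oxygens, in the phenoxy member through the oxygen. C4 is itself an atom whose bonds change, and it stands next to C1, one end of the new bond.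

Lower means further towards the negative; at 1.0 kcal/mol or less apart, two reaction energies are too close to call; the same structures, optimised at B3LYP-D3(BJ)/def2-SVP, are used for both kinds of energy, and the harmonic frequencies come from that level; neither the level nor the medium changes: each number is a reaction energy at B3LYP-D3(BJ)/def2-SVP in the gas phase; one definition serves both members: right-hand side less left-hand side, taken between the reactant and the product, each at its lowest located minimum; each free energy is that of ideal gases at 1 atm and 298.15 K.

The reaction energies in electronic energy are -42.1 kcal/mol (the 1,3-dioxolan-2-yl member) and -38.9 kcal/mol (the phenoxy member), so that the 1,3-dioxolan-2-yl member lies 3.2 kcal/mol lower.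

Taken in free energy, the reaction energy is -39.2 kcal/mol in the 1,3-dioxolan-2-yl member's case and -34.8 kcal/mol in the phenoxy member's; the 1,3-dioxolan-2-yl member's reaction energy is the lower of the two, by 4.4 kcal/mol.

Subtracting the 1,3-dioxolan-2-yl member's reaction energy from the phenoxy member's gives the energy of a formal exchange: the phenoxy member's reaction forwards, the 1,3-dioxolan-2-yl member's backwards.

From electronic energy to free energy, +2.9 kcal/mol is the shift of the 1,3-dioxolan-2-yl member's reaction energy and +4.1 kcal/mol that of the phenoxy member's; the difference reads +3.2 kcal/mol in electronic energy and +4.4 kcal/mol in free energy and so changes by 1.2 kcal/mol.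

The count for this class covers 121 pairs built from 108 reactions: a reaction energy shifts by 3.9 kcal/mol in the median, a difference by 0.7 kcal/mol (sizes only); eight in ten differences change by 1.1 kcal/mol at most; 82 pairs can be ranked in electronic energy, and in free energy the ranking is unchanged in 79, reversed in none and lost, as too close, in 3; this pair is one of the pairs counted for the class.

For a pair of the class that was not counted, the difference in electronic energy is kept as the estimate in free energy, with 1.1 kcal/mol either way covering eight cases out of ten; the ranking is kept in 79 of 82 ranked pairs; for a single reaction energy the median shift is 3.9 kcal/mol: at least twice a difference's 0.7 kcal/mol; the 1.1 kcal/mol reflects how the differences scatter, not how accurate the harmonic treatment is.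

This pair's own difference changes by 1.2 kcal/mol between the two settings, outside the rule's 1.1 kcal/mol; the 1,3-dioxolan-2-yl member stays the lower member, in electronic energy and in free energy.

How often such an estimate holds was counted on some computed cases of the class; for further cases it may hold less often.

With the geometries unchanged, a better level, ωB97M-V/def2-TZVP, gives electronic reaction energies of -51.5 kcal/mol for the 1,3-dioxolan-2-yl member and -47.1 kcal/mol for the phenoxy member.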